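In which ring of atoms do the bonds change in `[H]/N=[CH:7]/[NH:4][C:8](N)=[O:3]>>[H]/N=[CH:7]/[O:3]/[C:8](N)=[N:4]/[H]`? At the saddle point of this step, C7, N4, C8 and O3 are the reacting atoms, and they form a ring of four atoms.

The steps classed with this one are steps that start from one molecule, taken from two public data sets and computed anew; they share one pattern of bonds with it: a carbon-oxygen bond forms, a carbon-nitrogen bond breaks, a carbon-nitrogen single bond becomes a double bond and a carbon-oxygen double bond becomes a single bond. Of a structure only the changing bonds, and which of them have an atom in common, decide on membership; 10 non-hydrogen atoms is the largest member's size.

What is the reactant? It is one open-chain molecule, a urea that carries a carbon-nitrogen double bond in the chain on one of its nitrogens. C8 is the carbonyl carbon, double-bonded to O3 and singly bonded to N4 and to an amino group. N4 bears one hydrogen and links C8 to C7. C7 bears one hydrogen and a double bond to an imine nitrogen, which bears a hydrogen of its own. O3 has no bonding partner but C8.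

Which bonds change between these atoms? C7-O3 forms and N4-C7 breaks. N4-C8 rises to a double bond, and C8-O3 drops to a single bond.

What is new in the product? It is an open-chain isomer of the reactant in which O3 is the bridge, bearing C7 and C8 through two single bonds. C8 bears the amino group beside its double bond to N4, N4 bears its hydrogen and no bond to C7, and C7 bears O3 in the place of N4.

Both barriers count from the minimum at the reactant end of the path, at B3LYP-D3(BJ)/def2-SVP in the gas phase, with geometries and harmonic frequencies of that level; in this class one molecule passes through the saddle point.

To the electronic barrier is added the change in zero-point energy, the energy that a molecule's vibrations keep even at absolute zero.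

This step's barrier: 63.2 kcal/mol in electronic energy, 60.7 kcal/mol with zero-point energy; the correction is -2.5 kcal/mol.

The class is counted over 111 steps: their median correction is -2.5 kcal/mol, and four in five of them fall between -2.8 kcal/mol and -1.6 kcal/mol; the step told here lies inside that range.

With 2.5 kcal/mol taken off, the electronic barrier met the barrier with zero-point energy within 0.9 kcal/mol in at least four of five counted steps; the same serves for a further step of the class.

Applied here the rule yields 60.7 kcal/mol, the calculation 60.7 kcal/mol; that leaves 0.0 kcal/mol, which is inside the margin.

How often such an estimate holds was counted on some computed cases of the class; for further cases it may hold less often.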